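The forecaster saw the drawn reaction and the bonds that change, and it saw no computed number. The reaction as drawn is `[F:5][c:6]1cccc2c1c(cn2[C@H]1CCNC1)S(=O)(c1cc(ccc1)F)=O.c1ccccc1[S-:2]>>c1ccccc1[S:2][c:6]1cccc2n([C@@H]3CNCC3)cc(S(=O)(=O)c3cccc(c3)F)c12.[F-:5]`. What happens here is an attack by an anionic nucleophile on a halogen-bearing aromatic carbon. The substrate carries two fluorines: one on C6, on the benzo ring of its indole core, and one on the phenyl ring of the sulfonyl group. That sulfonyl group sits on the five-membered ring, on a carbon bonded to the ring-fusion carbon next to C6. The indole nitrogen bears a pyrrolidine ring. C6-S2 forms and C6-F5 breaks, and the other fluorine stays in place.

The forecaster reasoned that the fluoride on the benzo ring was weakly activated because the indole nitrogen pushed electron density into the ring system. It reasoned that the sulfonyl group helped mainly through its inductive pull and through field effects. The forecaster expected moderate stabilisation of the charge placed on the ring by attack at C6. The forecaster pictured a transition state with C6-S2 close to its final length and C6-F5 stretched well beyond its normal length. The forecaster thought that the binding of the anion to the amine hydrogen and to ring hydrogens would stabilise the reactants and raise the barrier.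

Behind both geometries and energies stands OrbMol v2, a neural network potential. Throughout, energies are gas-phase free energy (1 atm, 298 K, Grimme's treatment of low modes), measured from the two partners' complex, if nothing else is said. How high is the barrier for this step? For the attack of S2 on C6, the calculation returns a 34.7 kcal/mol barrier. The blind guess of 25.0 kcal/mol for the barrier ended up 9.7 kcal/mol too low. The overall step comes with a 2.2 kcal/mol reaction energy, between the minima at either end, the products lying together as one complex. The path started from a single starting conformer.

The next question concerns the saddle point itself. In what comes now, GFN2-xTB yielded charges and Wiberg bond orders. Between the two partners, the thiophenolate has given up charge at the transition state, and the substrate has taken up charge at the saddle point. In the product, the new bond has C6-S2 measuring 1.78 Å at the path's end. The saddle point has C6-S2 of length 1.81 Å at the saddle point; the forecast of 2.02 Å for C6-S2 proved 0.21 Å too long. The same structure carries a bond order of 0.94 for C6-S2. For the bond to fluorine, the reactant has C6-F5 measuring 1.35 Å in the path's first minimum. The saddle point carries a bond order of 0.45 for C6-F5 at the saddle point. Its geometry has C6-F5 measuring 1.79 Å at the saddle. Concerning this length, the forecast of 1.80 Å for C6-F5 was 0.01 Å too long. The potential was trained to match ωB97M-V in def2-TZVPD. The energy of the saddle point was lowered by three tenths of a kcal/mol, a correction fitted to DFT on like steps.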